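`[RhH:3]<-1(<-[CH:1](=[CH2:2]1)CN1C(C(CCC(NO)=O)=CCC1)=O)(<-[C-:5]#[O+])(<-[C-]#[O+])<-[P](C(C)(C)C)(C(C)(C)C)C(C)(C)C`

We begin with the organic partner, a lactam whose ring nitrogen carries a methylene, and that methylene leads to a terminal alkene held side-on on Rh3 through C1 and C2. Away from the metal, the lactam ring holds its own alkene beside the carbonyl, and a chain ending in a hydroxamic acid hangs from that ring alkene. Let us put the whole step on the board.

`[RhH:3]<-1(<-[CH:1](=[CH2:2]1)CN1C(C(CCC(NO)=O)=CCC1)=O)(<-[C-:5]#[O+])(<-[C-]#[O+])<-[P](C(C)(C)C)(C(C)(C)C)C(C)(C)C>>[Rh:3](<-[C-]#[O+])(<-[P](C(C)(C)C)(C(C)(C)C)C(C)(C)C)([C@@H:1](CN1CCC=C(C1=O)CCC(=O)NO)[CH3:2])<-[C-:5]#[O+]`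

What happens here is an insertion of an alkene into a rhodium-hydrogen bond that gives the branched alkyl. By the drawing, C2-H3 forms, and Rh3-H3 and Rh3-C2 break. The ligands on Rh3 at the start include tri-tert-butylphosphine and two carbon monoxide ligands, and H3 sits directly on the metal as a hydride. The origin of the energies and geometries is OrbMol v2, a neural network potential. At the start the alkene lies across the line from Rh3 to H3, so its turn is part of the climb.

The forecaster saw a note on the starting form, the drawing and the kind of step, and no number. It read the start as a crowded metal holding a hydride, two carbonyls, a very bulky phosphine and a side-on alkene, and it reasoned that the alkene had to turn first, giving up back-donation from the metal and paying part of the barrier. It took the carbonyls as draining electrons from the metal, which loosened the alkene and helped the hydride shift to C2. Delivering H3 to the terminal carbon put the metal on the substituted carbon C1, hard by the tri-tert-butylphosphine, so it set the barrier a little above that of a linear insertion. For the end it weighed the relief of a crowded centre and a possible weak agostic contact from the new methyl against the lost alkene and hydride bonds and the branched alkyl pressing on the phosphine, and it settled on a mildly downhill step. It pictured the saddle point as early to central, with Rh3-H3 stretched only a little and C2-H3 still long.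

Now we turn to the calculation. OrbMol v2 imitates ωB97M-V/def2-TZVPD, and a small network trained at this level on like steps corrected the electronic energies. We take the energies first. The measure is gas-phase electronic energy, from the starting minimum. The climb comes to an activation barrier of 15.9 kcal/mol. One starting conformer lies behind the barrier. On the barrier the forecaster gave 12.0 kcal/mol, which is 3.9 kcal/mol too low. Forms with the ligands rearranged were not computed. On the board, the end has Rh3 on C1, with C2 now a methyl carrying the former H3, and both carbonyls and the phosphine remain on the metal. The end lies 3.2 kcal/mol below the start. For end minus start the guess stood at -4.0 kcal/mol, 0.8 kcal/mol too low. That end then faces a return barrier of 19.1 kcal/mol. Zero-point energy is missing from the electronic energies, and a hydrogen moves in this step.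

Next we follow the atoms, starting with the hydrogen as it leaves the metal. In the first minimum Rh3-H3 is 1.55 Å, at the saddle point 1.61 Å. On Rh3-H3 at the saddle point the forecaster said 1.65 Å, which is 0.04 Å too long. We then follow that same hydrogen onto carbon. At the transition state C2-H3 is 1.56 Å, in the second minimum 1.09 Å. The forecast of 1.70 Å for C2-H3 in the transition state came out 0.14 Å too long. The alkene carbons are both still on the metal in the middle of the step. Rh3-C2 comes to 2.24 Å in the transition state, and Rh3-C1 is 2.12 Å at the saddle. The angle C1-Rh3-H3 is 74° at the transition state. Between those two carbons, in the first minimum C1-C2 is 1.39 Å, at the saddle point 1.43 Å, in the second minimum 1.53 Å. Last on the board is the carbonyl attached through C5, where Rh3-C5 goes from 1.92 Å through 1.95 Å in the transition structure to 1.85 Å.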